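How far along its path does the saddle point of this step lie, and how does that place stand among the steps of its class? At the reactant end of the path, before any bond has started to change, there is one molecule, and the reaction runs from it to two: `Clc1cccc([C@H:8]2[CH:9]=[CH:6][CH2:5][N:7]=[N:2]2)c1>>Clc1cccc(/[CH:8]=[CH:9]/[CH:6]=[CH2:5])c1.[N:7]#[N:2]`. The step drawn here, read from left to right, is a retro-Diels-Alder loss of dinitrogen from a 3,6-dihydropyridazine to a diene.

The reactant `Clc1cccc([C@H:8]2[CH:9]=[CH:6][CH2:5][N:7]=[N:2]2)c1` is a six-membered ring of four carbons and two nitrogens. Read round the ring from the carbon that bears the substituent, C8 is bonded to C9, C9 is double-bonded to C6, C6 is bonded to C5, C5 is bonded to N7, N7 is double-bonded to N2, and N2 is bonded back to C8. The two nitrogens sit side by side, and each is bonded to one saturated ring carbon: N2 to C8, N7 to C5.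

Those two saturated carbons differ. C8 carries one hydrogen and a phenyl ring with a chlorine meta to the point of attachment, and it is a stereocentre as drawn. C5 is a methylene carbon with two hydrogens and no other group. C9 and C6 each carry one hydrogen, and the nitrogens carry no substituent. The chlorine is on the phenyl ring and on no atom of the six-membered ring.

Two bonds break: C8-N2 and C5-N7. These are the two bonds that tie the nitrogens into the ring, so with both gone the pair leaves as dinitrogen, `[N:7]#[N:2]`, and the ring is open. N7-N2 rises to a triple bond. The four remaining ring carbons stay joined as a chain, in the sequence C8, C9, C6, C5, and their bonds rearrange: C8-C9 rises to a double bond, C6-C5 rises to a double bond, and C9-C6 drops to a single bond. The result is the diene `[CH2:5]=[CH:6]/[CH:9]=[CH:8]/c1cccc(Cl)c1`, with the single bond C9-C6 between its two double bonds. C8 keeps its hydrogen and the chlorophenyl group and now lies in a double bond drawn trans, with the aryl group and C6 on opposite sides. C5 ends as a terminal methylene group. All six of these changes belong to the same step, with one saddle point between the ring and the two products.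

How far a bond has come means the share that it has made of its change in Wiberg bond order between the path's two ends; energies are electronic, at B3LYP-D3(BJ)/def2-SVP, in the gas phase, counted from the minimum at the reactant end of the path. The barrier comes to 5.9 kcal/mol, the reaction energy to -36.6 kcal/mol. The saddle point in numbers: C8-N2 1.91 Å (bond order 0.54) and C5-N7 1.69 Å (bond order 0.71). The 274 steps of its class, computed alike, have a median of 38% for how far the two breaking bonds have come at the saddle point, and eight of ten lie between 35% and 41%; here it is 34% on the mean: this step lies at the lower edge of that span, within a point of its end. Cut in two at their median reaction energy, -31.5 kcal/mol, these steps stand so: the more downhill half has its saddle points at a median of 38%, the other half at 39%: within a point of each other: in this class the two halves do not part; this step is of the more downhill half. Its class beside two others computed alike, in the order of their median reaction energies; each gives that median and the median of how far the bonds have come at the saddle points: this step's own class, 274 steps: -31.5 kcal/mol, 38%; 53 steps of the kind a [2+2] cycloaddition of a ketene with an alkene to a cyclobutanone: -28.4 kcal/mol, 41%; 210 steps of the kind a Diels-Alder reaction of an azine with an alkene: -7.0 kcal/mol, 42%. In this step's class the bonds have come within 3 points of the class's median in eight of ten or more of the steps: so much to allow for on a next step of the class. At the more reliable ωB97M-V/def2-TZVP the median reaction energy for the Diels-Alder reaction of an azine with an alkene would be about -13 kcal/mol in place of -7.0 kcal/mol.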